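Let us begin with what the forecaster could see: the structures on the two sides, the bonds that change, the level and the medium. What it could not see is any number from the calculation. We write the step on the board: `CC(c1cc(O)c([CH:6]=[O:5])c2C(C(=C(C(=O)c21)C)O)=O)C.O=[C:7]([OH:4])[C@@H]1CCC[N:11]1/[CH:10]=[CH:1]/C>>[CH:10](=[N+:11]1\[C@@H](CCC1)[C:7]([O-:4])=O)/[C@@H:1](C)[C@H:6](c1c(O)cc(C(C)C)c2C(=O)C(C)=C(O)C(c12)=O)[OH:5]`. As drawn, the step is an addition of a proline enamine to an aldehyde.

Read the labels slowly. The substrate carries its aldehyde group as C6 double-bonded to O5. The propanal proline enamine has C1, which bears a methyl group, double-bonded to C10, and C10 is bonded to the ring nitrogen N11. The proline ring has five atoms. Its carboxylic acid group holds H4 on O4. In the product C6 is bonded to C1, and O5 carries the former H4 as a hydroxyl group. N11 bears a formal plus charge and O4 a formal minus charge. So C6-C1 forms, O5-H4 forms and H4-O4 breaks, all in the same step as drawn. C10-C1 drops to a single bond, C6-O5 becomes single, and N11-C10 becomes a double bond.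

The forecaster reasoned that an aldehyde on a ring fused to an electron-poor quinone should be strongly electrophilic. It argued that the enamine should be a good donor. It also judged that the separation of charge into a zwitterion should be costly in the gas phase. That cost should be relieved by the carboxylate staying close to the iminium nitrogen and the new hydroxyl group. The forecaster assumed a pre-organised arrangement of the two partners, and it reasoned that the entropy penalty should be small. The forecaster concluded with one figure for the barrier.

The forecaster expected a product-like transition state for its figure on C6-C1, since the uphill charge separation should favour such a structure. The forecaster reasoned that the alkoxide should be far more basic than the carboxylate, and, mistakenly, that proton transfer should be needed to avoid charge separation (the transfer only moves the negative charge from O5 to O4 and still leaves a zwitterion). It expected H4 to lie nearer O5 than O4, and it gave one figure for O5-H4.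

Now to the calculation. The scale is gas-phase free energy (low modes treated after Grimme, 1 atm and 298 K), from the partners' complex. OrbMol v2 (a neural network potential) supplied both geometries and energies.

How high is the climb? The step comes out with a barrier of 16.0 kcal/mol. The blind guess of 12.5 kcal/mol for the barrier lies 3.5 kcal/mol under the calculated value. For the step as a whole the computation yields a reaction energy of 3.8 kcal/mol, between the two end minima. One arrangement and conformer of the partners was followed, and a lower one is not ruled out.

Next, the new carbon-carbon contact. The optimised structure has a C6-C1 distance of 1.97 Å in the transition structure. The forecast of 2.05 Å for C6-C1 is 0.08 Å longer than the calculated value. We then read a C6-C1 distance of 1.57 Å at the end of the path.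

The Wiberg bond orders were computed with GFN2-xTB. For the three bonds that form or break we read C6-C1 with a bond order of 0.43 in the transition state, O5-H4 with a bond order of 0.22 and H4-O4 with a bond order of 0.61. The enamine part shows C10-C1 with a bond order of 1.34 and N11-C10 with a bond order of 1.43. The two bonds to oxygen show C6-O5 with a bond order of 1.40 and O4-C7 with a bond order of 1.27.

The proton remains. On the acid we read an H4-O4 distance of 0.98 Å at the reactant end, and on the new hydroxyl group an O5-H4 distance of 0.99 Å at the path's product end. H4-O4 at the transition state, 1.07 Å, is shorter than O5-H4, 1.40 Å. The blind guess of 1.20 Å for O5-H4 at the saddle point is 0.20 Å shorter than the calculated value. The potential approximates ωB97M-V with def2-TZVPD. To agree with DFT on like steps, the energy of the saddle point was lowered by three tenths of a kcal/mol.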